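Which groups sit on or next to the reacting atoms in `C[C:8](=[CH2:2])[C:5](C(F)(F)F)=[N+:6]=[N-:9]>>C[C:8]1=[C:5](C(F)(F)F)[N:6]=[N:9][CH2:2]1`? In the reactant `C[C:8](=[CH2:2])[C:5](C(F)(F)F)=[N+:6]=[N-:9]`, C5 carries the trifluoromethyl group and the diazo unit, whose terminal atom N9 bears a formal negative charge and whose inner atom N6 a formal positive one. The neighbouring carbon C8 carries a methyl group and is double-bonded to the methylene end C2, which has two hydrogens and no other substituent.

As drawn, from left to right, this step is a 1,5-electrocyclisation of a vinyldiazo compound to a 3H-pyrazole.

Which bond is new? C2-N9 forms, joining the methylene end to the terminal nitrogen. The product `C[C:8]1=[C:5](C(F)(F)F)[N:6]=[N:9][CH2:2]1` holds a five-membered ring of C8, C5, N6, N9 and C2, and it carries no formal charges.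

What happens to the carbon framework? C2-C8 drops to a single bond, as does C5-N6, and C8-C5 rises to a double bond inside the ring. C2 is the ring's one saturated carbon.

A solvent model enters by single points alone, on the geometries optimised in the gas phase; the level is B3LYP-D3(BJ)/def2-SVP throughout, and the kind of energy is electronic; the zero of every barrier is the reactant at its lowest located minimum.

This step's barrier is 24.9 kcal/mol in a conductor-like polarizable continuum model of acetonitrile and 24.3 kcal/mol in the SMD (solvation model based on density) continuum model of acetonitrile; the shift with the change of model is -0.6 kcal/mol.

Across the 97 steps counted in this class, a median shift of -0.6 kcal/mol is found, and a span of -0.7 kcal/mol to -0.3 kcal/mol for eight of ten; this step is one of the counted; it lies within that span.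

As for a further step of this class, the class's rule gives that step's barrier in the SMD model of acetonitrile as the one in the conductor-like model of acetonitrile less 0.6 kcal/mol, the margin being 0.3 kcal/mol (so far does the span reach from its median); such a margin leaves each model's own error aside.

For the step at hand, 24.9 kcal/mol less 0.6 kcal/mol gives 24.3 kcal/mol, the very value computed in the SMD model of acetonitrile, to the tenth; had nothing been taken off, 0.6 kcal/mol would lie between the two.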